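Question: what happens, bond by bond and in energy, along the path of `CC[C:8]#[N+:2][N-:7]C.COC[C:1]#[CH:6]>>CC[c:8]1[n:2][n:7](C)[cH:6][c:1]1COC`?

Answer: the reacting atoms can be read off the two molecules on the left. In `CC[C:8]#[N+:2][N-:7]C` the ethyl group sits on C8, which is drawn with a triple bond to N2. N2 carries the formal positive charge, and its other neighbour, N7, carries the formal negative charge and the methyl group. The three atoms C8, N2 and N7 are thus linked in a chain, with an ethyl group at one end and a methyl group at the other. In `COC[C:1]#[CH:6]` the methoxymethyl group sits on C1, and C1 is drawn with a triple bond to C6, which carries one hydrogen and no other group. The oxygen of that side chain stands one carbon away from C1.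

Two bonds form, C8-C1 and N7-C6. C8-C1 links the carbon with the ethyl group to the carbon with the methoxymethyl group, and N7-C6 links the nitrogen with the methyl group to the carbon with the hydrogen. The product `CC[c:8]1[n:2][n:7](C)[cH:6][c:1]1COC` holds a five-membered ring with two adjacent nitrogen atoms, and the formal charges of the left side are gone. C8 keeps the ethyl group, N7 the methyl group, C1 the methoxymethyl group and C6 its hydrogen. C8-N2 and C1-C6 are drawn as triple bonds on the left and stand as ring bonds on the right.

The step drawn here, read from left to right, is a 1,3-dipolar cycloaddition of a nitrile imine to an alkyne.

For the figures that come, unless something else is named, an energy here is an electronic energy at B3LYP-D3(BJ)/def2-SVP in the gas phase and a barrier is counted from the complex of the two partners. For the bonds, the charges are IAO charges and the bond orders are of Wiberg's kind, in the IAO basis. The path runs in one stage.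

Where does the transition state lie? The transition state lies at 21% of the stretch of the path in which the bonds change.

How far have the bond changes come there? Judged by how far the bond changes have come at the transition state, 15% on average (under 40% early, over 60% late), the transition state is early; the per cent of the stretch says where it lies on the way, which is another measure.

How high is the barrier? The calculation finds a barrier that comes to 7.1 kcal/mol above the complex of the two partners, in electronic energy at B3LYP-D3(BJ)/def2-SVP in the gas phase, with a barrier that comes to 8.9 kcal/mol above the complex of the two partners, in electronic energy at ωB97M-V/def2-TZVP//B3LYP-D3(BJ)/def2-SVP in the gas phase beside it.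

Which distances separate C8 from C1 and N7 from C6 a short way beyond that saddle point? The point at 25% of the stretch of the path in which the bonds change has an electronic energy at B3LYP-D3(BJ)/def2-SVP in the gas phase of 6.9 kcal/mol above the complex of the two partners, with 2.31 Å for C8-C1 (bond order 0.26), 2.35 Å for N7-C6 (0.25).

And at the far reach of that stretch, what stands between C8 and C1, and between N7 and C6? The point at 97% of that stretch has an energy of -92.7 kcal/mol, with 1.47 Å for C8-C1 (bond order 1.21), 1.41 Å for N7-C6 (1.20).

The path goes on beyond the point at 97% of that stretch: the energy there is still 14.7 kcal/mol above the minimum at the product end of the path. The step as drawn has a reaction energy of -107.4 kcal/mol between the minima at the two ends of the path, in electronic energy at B3LYP-D3(BJ)/def2-SVP in the gas phase.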